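Start with the structures as drawn and with nothing else: `N#CC[C:10]#[N+:9][CH-:8][C:1]1=[C:5]([CH3:6])CCC1>>N#CC/[CH:10]=[N:9]/[CH:8]=[C:1]1/CCC[C:5]1=[CH2:6]`. The reactant holds a carbon ring of five members with one double bond in it. That double bond joins C1 and C5. C5 carries a methyl group, C6, and H6 is one of its three hydrogens. C1 carries C8, which has one hydrogen and the formal negative charge. C8 is bonded to N9, which has the formal positive charge, and the neighbour of N9 is the nitrile carbon C10. C10 also bears a methylene group that ends in a cyano group.

As drawn, from left to right, this step is a [1,6] shift of hydrogen from a methyl group, cis to the dipole on the far carbon of the vinyl group, to the nitrile carbon of a C-vinyl nitrile ylide, giving a 2-azatriene.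

What must change? H6-C10 forms and H6-C6 breaks. C6-C5 rises to a double bond, C1-C8 rises to a double bond, C5-C1 drops to a single bond, and N9-C10 drops from a triple to a double bond. The drawing leaves the rest open. Does anything lie on the path between the two ends? The path has a single stage.

How long are the two bonds to the migrating hydrogen at the saddle point? The optimised structure has H6-C10 at 1.39 Å and H6-C6 at 1.33 Å at the transition state. For scale, the calculation has H6-C6 measuring 1.10 Å at the reactant end of the path and H6-C10 measuring 1.11 Å at the product end of the path.

Lengths leave open how far each bond has changed, and a sceptic wants that answered separately. Here by bond order is meant the Wiberg bond order in the IAO basis, by charge the IAO charge, at B3LYP-D3(BJ)/def2-SVP. Which of the two bonds to H6 has come further? H6-C10 stands at 46% of its change in bond order at the transition state, and H6-C6 stands at 47% of its change in bond order. H6-C6 and H6-C10 are about equally far along at the transition state. The step has a synchronicity of 0.99 at the transition state.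

Where, then, does the saddle point lie between reactant and product? This is a central transition state, and the two forming and breaking bonds have made 47% of their change in bond order on average at the transition state.

What about the carbon framework at that point? The structure has C6-C5 with a bond order of 1.26, C1-C8 with a bond order of 1.29 and C5-C1 with a bond order of 1.48. Beside them stands C8-N9 with a bond order of 1.44.

Does the travelling hydrogen change its charge on the way? The calculation has a charge of 0.14 e on H6 at the reactant end of the path and a charge of 0.13 e on H6 at the transition state. And what of the carbon that receives it? That atom shows a charge of -0.07 e on C10 at the reactant end of the path and a charge of 0.00 e on C10 at the transition state.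

Only the energies remain to be asked for. Unless another is named, the setting, unless another is named: electronic energy, ωB97M-V/def2-TZVP//B3LYP-D3(BJ)/def2-SVP, the gas phase, with a barrier measured from the minimum at the reactant end of the path. How high is the climb? The calculation gives a barrier that comes to 17.5 kcal/mol above the minimum at the reactant end of the path, in electronic energy at ωB97M-V/def2-TZVP//B3LYP-D3(BJ)/def2-SVP in the gas phase. And where does the step end? The two ends of the path are separated by a -20.9 kcal/mol reaction energy between the minima at the two ends of the path, in electronic energy at ωB97M-V/def2-TZVP//B3LYP-D3(BJ)/def2-SVP in the gas phase.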